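What does the saddle point of this step look like, and what does reaching it cost: `Cc1ccc(-c2ccc3occ(-c4ccc([S@@:4]([CH2:9][CH:2]=[CH2:6])=[O:1])cc4)c3c2)o1>>[CH2:9]=[CH:2][CH2:6][O:1][S:4]c1ccc(-c2coc3ccc(cc32)-c2ccc(o2)C)cc1`?

This is a [2,3]-sigmatropic shift of an allyl sulfoxide.

Which bonds have to change between the two drawn structures? C6-O1 forms and C9-S4 breaks. S4-O1 falls to a single bond, C2-C9 turns into a double bond, and C6-C2 falls to a single bond. O1 stays on S4, and the allyl chain is bonded to sulfur through C9 in the reactant and to oxygen through C6 in the product.

Which groups sit on the reacting atoms? S4 bears a benzene ring, and para to sulfur that ring carries a benzofuran with a methylfuran on it. C9, C2 and C6 bear only hydrogens besides the bonds named above.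

How long are the bonds being made and lost at the transition state? The transition state shows lengths of 1.98 Å for C6-O1 and 2.44 Å for C9-S4 in the transition state. In the two drawn structures, the same bonds measure a C9-S4 distance of 1.84 Å at the reactant end of the path and a C6-O1 distance of 1.44 Å at the path's end.

How much bonding does each pair share there? Here, GFN2-xTB supplied the Wiberg bond orders. The saddle point has a C6-O1 bond order of 0.37 at the saddle point and a C9-S4 bond order of 0.34.

And the sulfur-oxygen bond and the two carbon-carbon bonds of the chain? The same saddle point holds an S4-O1 bond order of 1.58, a C2-C9 bond order of 1.52 and a C6-C2 bond order of 1.42.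

How high is that saddle point? Throughout, gas-phase electronic energy is meant, measured from the path's first minimum, except where stated. The origin of the coordinates and energies is OrbMol v2, which is a neural network potential. The computation yields a 24.9 kcal/mol barrier. The barrier is that of a single initial conformer.

Where does the step finish in energy? Computed for the two sides is a 1.4 kcal/mol reaction energy between the path's two minima. The potential approximates ωB97M-V in def2-TZVPD. A fit to DFT on related steps lowered the energy of the saddle point by three tenths of a kcal/mol.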